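`C1CC1[N+:6](=[CH2:1])[O-:7].O=C1OC[CH:3]=[CH:4]1`

Bonds to make: C1-C4 and O7-C3, in this step: `C1CC1[N+:6](=[CH2:1])[O-:7].O=C1OC[CH:3]=[CH:4]1>>O=C1OC[C@@H:3]2[O:7][N:6](C3CC3)[CH2:1][C@H:4]12`.

As drawn, from left to right, this step is a 1,3-dipolar cycloaddition of a nitrone to an alkene.

On the left stands the nitrone `[CH2:1]=[N+:6]([O-:7])C1CC1`. C1 is a methylene end, double-bonded to N6; N6 carries a cyclopropyl group and the positive formal charge, and O7 carries the negative one. Its partner is `O=C1[CH:4]=[CH:3]CO1`, a five-membered unsaturated lactone whose ring alkene is C3 and C4, each with one hydrogen. C4 is bonded to the lactone's carbonyl carbon, and C3 is bonded to the ring methylene that stands on the ring oxygen.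

On the right stands one molecule, `O=C1OC[C@@H:3]2[O:7][N:6](C3CC3)[CH2:1][C@H:4]12`. No bond is lost outright: C1-N6 drops to a single bond, C4-C3 drops to a single bond, and the formal charges on N6 and O7 are gone. The nitrone gives C1, N6 and O7 to a new five-membered ring, and the lactone gives C3 and C4, the shared edge of the two fused rings. The new oxygen bond stands on the carbon next to the ring methylene, and the new carbon bond stands on the carbon next to the carbonyl. C3 and C4 are drawn as stereocentres in the product, each keeping its one hydrogen.

In this class two molecules become one; a single level serves throughout, B3LYP-D3(BJ)/def2-SVP in the gas phase, for geometries and harmonic frequencies too; a reaction energy here is the product side's energy less the reactant side's, taken between the separate, relaxed molecules of the two sides.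

This step has an electronic reaction energy of -31.0 kcal/mol; with zero-point energy it stands at -27.0 kcal/mol: a correction of +4.0 kcal/mol.

The correction is a change in zero-point energy, the energy that every vibration keeps even at absolute zero: one molecule made from two has more vibrations than the two had together.

Over all 22,029 computed steps in which two molecules become one, whatever their class, none larger than 28 non-hydrogen atoms, the corrections centre on a median of +4.5 kcal/mol, with four in five between +3.4 kcal/mol and +5.6 kcal/mol; for a similar step of a class not counted here: add 4.5 kcal/mol to its electronic reaction energy; margin 1.1 kcal/mol. That margin comes from the classes counted, most of them cycloadditions, and holds less often outside them.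

Set apart as this class, 494 counted steps show a median correction of +4.2 kcal/mol, with +3.6 kcal/mol to +4.7 kcal/mol for four in five; this step lies inside that range.

On a further step of the class the estimate of the reaction energy with zero-point energy is its electronic reaction energy plus 4.2 kcal/mol, give or take 0.6 kcal/mol, that range's farthest reach from its median; the margins told here describe the correction's spread, not the reaction energy's accuracy.

Worked on this step, the rule by the count of molecules gives -26.5 kcal/mol; computed: -27.0 kcal/mol; 0.5 kcal/mol apart, inside the count's margin of 1.1 kcal/mol.

By the class's rule the estimate is -31.0 kcal/mol plus 4.2 kcal/mol, or -26.8 kcal/mol: a gap of 0.2 kcal/mol to the computed -27.0 kcal/mol, inside that rule's margin of 0.6 kcal/mol; on this step the class's rule is the closer of the two.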